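A: The forecaster thought at once of the silicon on the saturated carbon of a five-membered ring.

B: What are the two ends of the step?

A: Here is the step: `FC(F)(F)c1cccc([C:4]2=[CH:8][CH:5]=[CH:3][C@H:1]2[SiH3:6])c1>>FC(F)(F)c1cccc([C:4]2=[CH:1][C@H:3]([SiH3:6])[CH:5]=[CH:8]2)c1`

B: Si6-C1 breaks and Si6-C3 forms, and C1 and C3 are ring neighbours. What happens to the ring bonds?

A: C1-C4 and C5-C8 rise to double bonds, while C3-C5 and C8-C4 drop to single bonds. The step drawn here, read from left to right, is a [1,5]-sigmatropic shift of a silyl group around a cyclopentadiene ring.

B: What did the forecaster make of the silicon?

A: The forecaster reasoned that its diffuse valence orbitals would let it bridge two carbons at once. It pictured Si6 partly bonded to C1 and C3 in one bridged arrangement.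

B: And how high did it put the climb?

A: The forecaster argued that silicon would bond well to a delocalised allyl-type fragment. It expected the ring carbons to need hardly any movement. This shift should then run more easily than a hydrogen or alkyl shift on the same ring.

B: Where is the aryl ring with the trifluoromethyl group?

A: It stands on C4, a double-bond carbon on both sides of the drawing. C4 is neither of the two carbons that exchange the silicon.

B: Did that matter to the forecast?

A: The forecaster judged the conjugation of the aryl ring to be about the same on the two sides. Reactant and product should then lie close in energy, and the transition state should be close to symmetric and central.

B: And the two silicon-carbon bonds?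

A: The forecaster expected both to be stretched well beyond a normal single bond. It expected Si6-C1 to be marginally the shorter of the two.

B: Now the calculation. Where does Si6-C1 go?

A: The path starts from an Si6-C1 distance of 1.92 Å at the reactant end of the path and passes through an Si6-C1 distance of 2.16 Å at the transition state. The forecast of 2.24 Å for Si6-C1 is 0.08 Å longer than the calculated value and counts as a hit.

B: And Si6-C3?

A: Here the path runs to an Si6-C3 distance of 1.92 Å at the product end of the path by way of an Si6-C3 distance of 2.14 Å at the transition state. The forecast of 2.27 Å for Si6-C3 is 0.13 Å longer than the calculated value and counts as a hit.

B: Side by side?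

A: Si6-C3 at the transition state, 2.14 Å, and Si6-C1, 2.16 Å, are about the same.

B: What about the energies?

A: One convention covers them: unless something else is named, an energy here is an electronic energy at ωB97M-V/def2-TZVP on geometries from B3LYP-D3(BJ)/def2-SVP in the gas phase, and a barrier is counted from the reactant at its lowest located minimum. The step carries a reaction energy in electronic energy between the separate, relaxed molecules of the two sides at ωB97M-V/def2-TZVP//B3LYP-D3(BJ)/def2-SVP in the gas phase that comes to 0.8 kcal/mol.

B: And the climb itself?

A: The climb comes out as a barrier of 12.6 kcal/mol in electronic energy above the reactant at its lowest located minimum at ωB97M-V/def2-TZVP//B3LYP-D3(BJ)/def2-SVP in the gas phase. The blind forecast of 14.0 kcal/mol for the barrier in electronic energy above the reactant at its lowest located minimum at ωB97M-V/def2-TZVP//B3LYP-D3(BJ)/def2-SVP in the gas phase lies 1.4 kcal/mol over the calculated value and counts as a hit.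

B: How far have the bonds come at the top of that climb?

A: Bond orders are Wiberg bond orders in the IAO basis and charges are IAO charges, at B3LYP-D3(BJ)/def2-SVP. Silicon carries Si6-C3 with a bond order of 0.44 at the transition state and Si6-C1 with a bond order of 0.42. The ring holds C1-C4 with a bond order of 1.30 and C5-C8 with a bond order of 1.48, beside C3-C5 with a bond order of 1.32 and C8-C4 with a bond order of 1.37.

B: And the charges on the three atoms involved?

A: On the carbon that starts with the silicon, C1 with a charge of -0.36 e at the reactant end of the path stands against C1 with a charge of -0.24 e at the transition state. On its neighbour, C3 with a charge of -0.15 e at the reactant end of the path stands against C3 with a charge of -0.24 e at the transition state. The silicon itself shows Si6 with a charge of 0.65 e at the reactant end of the path against Si6 with a charge of 0.68 e at the transition state.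

B: Put the bond changes on a scale for me.

A: Si6-C3 has made 52% of its change in bond order, and Si6-C1 has made 51% of its change in bond order. The two forming and breaking bonds have made 52% of their change in bond order on average, with a synchronicity of 0.99 at the transition state. The path runs in one stage.

B: And the look of the transition state?

A: The blind forecast that the transition state would be central holds: this is a central transition state.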